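One bond has to be made and one has to be broken in `Fc1cc(F)cc(-c2ccc[c:1]([N+:8]#[C-:7])c2)c1>>Fc1cc(F)cc(-c2ccc[c:1]([C:7]#[N:8])c2)c1`. C1-C7 forms. C1-N8 breaks. The step drawn here, read from left to right, is a rearrangement of an isocyanide to a nitrile.

Start with the structure on the left. It is a biaryl: two benzene rings joined by one carbon-carbon single bond. C1 belongs to the ring without fluorine, and it carries the isocyano group through N8. That nitrogen is bonded to C1 and to C7, and it bears the formal plus charge. C7 is the end atom of the group: it is bonded to N8 alone, by a triple bond, and it bears the formal minus charge. In the ring, C1 has a hydrogen-bearing carbon on each side. The ring carbon that carries the fluorinated ring stands meta to C1, with one of those hydrogen-bearing carbons between them. The other ring has two fluorine atoms, each meta to the biaryl bond, with one hydrogen-bearing carbon between them. Neither ring carries any other substituent.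

One molecule goes in and one comes out, with the same atoms, and nothing is added or lost. The whole change sits at one ring carbon, which keeps its place in the ring and exchanges its partner, N8 for C7. C7 and N8 are joined by a triple bond in both structures. What is new in the product is that C1 bears C7, which is now the inner atom of a cyano group, with N8 at its end and the formal charges gone.

On geometries from B3LYP-D3(BJ)/def2-SVP throughout: electronic energies in the gas phase, with barriers from the reactant at its lowest located minimum. This step's barrier is 41.9 kcal/mol at B3LYP/def2-SVP and 42.2 kcal/mol at B3LYP-D3(BJ)/def2-SVP: it moves by +0.3 kcal/mol. The class's own record, 192 steps computed alike: a median move of +0.2 kcal/mol, eight of ten from -0.1 kcal/mol to +0.4 kcal/mol: this step lies inside that span. A small median move, +0.2 kcal/mol: on a next step of this class computed alike allow for 0.3 kcal/mol around the barrier at B3LYP/def2-SVP with the median added: so near the sum came to the barrier at B3LYP-D3(BJ)/def2-SVP in eight of ten or more of these steps. This step's own sum, 42.1 kcal/mol, misses its barrier at B3LYP-D3(BJ)/def2-SVP by 0.1 kcal/mol: within the allowance.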